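`C=C[CH:6]([N:5]=[C:7]=O)[C:4](C)=O`

In the reactant, C6 carries a hydrogen and three groups: a vinyl group, an acetyl group bonded through its carbonyl carbon C4, and an isocyanate group bonded through N5. In that group, N5 is doubly bonded to C7, which also bears a doubly bonded oxygen. The step as drawn is `C=C[CH:6]([N:5]=[C:7]=O)[C:4](C)=O>>C=C/[CH:6]=[N:5]\[C:7](=O)[C:4](C)=O`. C7-C4 forms and C4-C6 breaks, so the acetyl group passes from C6 to C7. In the same step, C6-N5 rises to a double bond and C7-N5 drops to a single bond. In the product, the vinyl group stands on C6, and C7 carries the oxygen and the acetyl group. At the saddle point, the reacting atoms C4, C6, N5 and C7 form a ring of four atoms. The saddle point and the minima on both sides were optimised at B3LYP-D3(BJ)/def2-SVP, and each other level is a single point on those structures. How high is the saddle point, what energy separates the two ends of the path, and how far do these numbers differ from level to level? The level is B3LYP-D3(BJ)/def2-SVP in the gas phase and the energies are given in electronic energy, unless something else is named; a barrier is counted from the minimum at the reactant end of the path. For this shift of the acetyl group, the calculation gives a barrier of 73.0 kcal/mol in electronic energy above the minimum at the reactant end of the path at B3LYP-D3(BJ)/def2-SVP in the gas phase. The two ends of the path are separated by a reaction energy of 15.0 kcal/mol in electronic energy between the minima at the two ends of the path at B3LYP-D3(BJ)/def2-SVP in the gas phase. The next level is M06-2X/def2-TZVP. Its single points yield a barrier of 79.0 kcal/mol in electronic energy above the minimum at the reactant end of the path at M06-2X/def2-TZVP//B3LYP-D3(BJ)/def2-SVP in the gas phase. For the two ends, they yield a reaction energy of 18.3 kcal/mol in electronic energy between the minima at the two ends of the path at M06-2X/def2-TZVP//B3LYP-D3(BJ)/def2-SVP in the gas phase. Set against B3LYP-D3(BJ)/def2-SVP, M06-2X/def2-TZVP//B3LYP-D3(BJ)/def2-SVP raises the barrier, counted from the minimum at the reactant end of the path, by 6.0 kcal/mol, both in electronic energy in the gas phase. The remaining level is ωB97M-V/def2-TZVP. On the same structures, the saddle point stands at a barrier of 80.7 kcal/mol in electronic energy above the minimum at the reactant end of the path at ωB97M-V/def2-TZVP//B3LYP-D3(BJ)/def2-SVP in the gas phase. The two ends are separated by a reaction energy of 16.6 kcal/mol in electronic energy between the minima at the two ends of the path at ωB97M-V/def2-TZVP//B3LYP-D3(BJ)/def2-SVP in the gas phase. Set against B3LYP-D3(BJ)/def2-SVP, ωB97M-V/def2-TZVP//B3LYP-D3(BJ)/def2-SVP raises the barrier, counted from the minimum at the reactant end of the path, by 7.6 kcal/mol, both in electronic energy in the gas phase.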